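Let us start with what is on the board. The alkene is the same in both reactions: `[CH2:9]=[CH:1]OC`, with a methoxy group on C1 and a bare methylene end at C9. The acetyl member brings the dipole `C/[N+:8]([CH2-:3])=[CH:7]/[C:2](C)=O`. Here C3 is a methylene end, N8 stands in the middle with its methyl group, and C7 carries the acetyl group through its carbonyl carbon, C2. The hydrogen member brings `C[N+:8](=[CH2:7])[CH2-:3]`, with hydrogen in that place on C7.

Written out, the two reactions are `C/[N+:8]([CH2-:3])=[CH:7]/[C:2](C)=O.CO[CH:1]=[CH2:9]>>CO[C@H:1]1[CH2:3][N:8](C)[C@H:7]([C:2](C)=O)[CH2:9]1` and `C[N+:8](=[CH2:7])[CH2-:3].CO[CH:1]=[CH2:9]>>CO[C@H:1]1[CH2:3][N:8](C)[CH2:7][CH2:9]1`. In each, C7 bonds to C9 and C3 bonds to C1. Each product is a ring of five atoms. The group that varies therefore sits directly on an atom that gains a bond, while C3, at the other end of the dipole, carries the same hydrogens in both members.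

What does this one change do to the barrier? Before any energy goes on the board, the setting, unless another is named: electronic energy, ωB97M-V/def2-TZVP//B3LYP-D3(BJ)/def2-SVP, the gas phase, with a barrier measured from the separated molecules. In the calculation, going from the hydrogen member to the acetyl member raises the barrier in electronic energy above the separated molecules at ωB97M-V/def2-TZVP//B3LYP-D3(BJ)/def2-SVP in the gas phase by 7.4 kcal/mol, from 2.8 kcal/mol to 10.2 kcal/mol.

Now we look inside the two transition states, and for that we need a yardstick: by bond order is meant the Wiberg bond order in the IAO basis, at B3LYP-D3(BJ)/def2-SVP. The acetyl group stands on C7. Our next question is therefore how far the bond at that atom has come. For C7-C9, the share of its change in bond order that C7-C9 has made at the transition state of the hydrogen member, 26%, and that at the transition state of the acetyl member, 27%, are about the same.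

We move across the dipole to the other new bond, at the end with no acetyl group. For C3-C1, the share of its change in bond order that C3-C1 has made at the transition state of the acetyl member, 38%, is larger than that at the transition state of the hydrogen member, 24%. Within the hydrogen member, at the transition state of the hydrogen member, C7-C9 and C3-C1 are about equally far along.

What do the two bonds look like as a pair? Counting both, the mean share of their change in bond order that the two forming bonds have made at the transition state of the hydrogen member, 25%, is smaller than that at the transition state of the acetyl member, 32%. How evenly do they change? Here the synchronicity at the transition state of the acetyl member, 0.83, is smaller than that at the transition state of the hydrogen member, 0.97. And where on the path do these saddle points stand? The calculation tells us that the transition state is early in both members.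

We still have to see where the step ends. Going on to the products, the reaction energy in electronic energy between the separate, relaxed molecules of the two sides at ωB97M-V/def2-TZVP//B3LYP-D3(BJ)/def2-SVP in the gas phase for the hydrogen member, -70.2 kcal/mol, is lower than that for the acetyl member, -51.6 kcal/mol.

We can also read the barriers at the level of the geometries. There, the barrier in electronic energy above the separated molecules at B3LYP-D3(BJ)/def2-SVP in the gas phase for the hydrogen member, -0.8 kcal/mol, is lower than that for the acetyl member, 6.1 kcal/mol.

Does the share of C3-C1 go along with the barrier in this pair?

In this pair the lower barrier in electronic energy above the separated molecules at ωB97M-V/def2-TZVP//B3LYP-D3(BJ)/def2-SVP in the gas phase goes with the smaller share of its change in bond order that C3-C1 has made at the transition state.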